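The ring in which the bonds change has six atoms at the saddle point of `C1C[C:4](=[CH2:7])[C:3]1=[CH2:6].FC(F)C[CH:5]=[O:2]>>FC(F)C[C@H:5]1[CH2:6][C:3]2=[C:4](CC2)[CH2:7][O:2]1`: C6, C3, C4, C7, O2 and C5. The transition state is endo.

What do the drawn structures demand of these atoms? C3 and C4 are neighbours in the four-membered ring of the diene, and each carries a methylene end, C6 on C3 and C7 on C4. The aldehyde carbon C5 carries a difluoroethyl group and is double-bonded to O2. Two bonds form: C6-C5 and C7-O2. C3-C4 rises to a double bond. C6-C3, C4-C7 and C5-O2 each drop to a single bond.

As drawn, from left to right, this step is a hetero-Diels-Alder reaction of a diene with a heterodienophile.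

How high is the barrier, and how far does that number differ from one level to another? The saddle point and the minima on both sides were optimised at B3LYP-D3(BJ)/def2-SVP, and every other level is a single point on those geometries. The setting, unless another is named: electronic energy, B3LYP-D3(BJ)/def2-SVP, the gas phase, with a barrier measured from the separated molecules.

What does each other level do to the barrier? With the functional kept and the basis set changed, going from B3LYP-D3(BJ)/def2-SVP to B3LYP-D3(BJ)/6-31G(d)//B3LYP-D3(BJ)/def2-SVP, in electronic energy in the gas phase, moves the barrier, counted from the separated molecules, by 0.9 kcal/mol: the two values count as about the same. With the basis set kept and the functional changed, going from B3LYP-D3(BJ)/def2-SVP to PBE0-D3(BJ)/def2-SVP//B3LYP-D3(BJ)/def2-SVP, in electronic energy in the gas phase, lowers the barrier, counted from the separated molecules, by 2.4 kcal/mol. On that basis set with another functional again, going from B3LYP-D3(BJ)/def2-SVP to ωB97X-D/def2-SVP//B3LYP-D3(BJ)/def2-SVP, in electronic energy in the gas phase, raises the barrier, counted from the separated molecules, by 3.0 kcal/mol. With that functional on another basis set, going from B3LYP-D3(BJ)/def2-SVP to ωB97X-D/def2-TZVP//B3LYP-D3(BJ)/def2-SVP, in electronic energy in the gas phase, raises the barrier, counted from the separated molecules, by 5.5 kcal/mol. With yet another functional on that same basis set, going from B3LYP-D3(BJ)/def2-SVP to M06-2X/def2-TZVP//B3LYP-D3(BJ)/def2-SVP, in electronic energy in the gas phase, raises the barrier, counted from the separated molecules, by 4.7 kcal/mol.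

What, then, are the barriers themselves? The calculation starts from a barrier that comes to 18.1 kcal/mol above the separated molecules, in electronic energy at B3LYP-D3(BJ)/def2-SVP in the gas phase. The change of basis set brings a barrier that comes to 17.2 kcal/mol above the separated molecules, in electronic energy at B3LYP-D3(BJ)/6-31G(d)//B3LYP-D3(BJ)/def2-SVP in the gas phase. Then comes a barrier that comes to 15.7 kcal/mol above the separated molecules, in electronic energy at PBE0-D3(BJ)/def2-SVP//B3LYP-D3(BJ)/def2-SVP in the gas phase. Next stands a barrier that comes to 21.1 kcal/mol above the separated molecules, in electronic energy at ωB97X-D/def2-SVP//B3LYP-D3(BJ)/def2-SVP in the gas phase. The same functional on its other basis set has a barrier that comes to 23.6 kcal/mol above the separated molecules, in electronic energy at ωB97X-D/def2-TZVP//B3LYP-D3(BJ)/def2-SVP in the gas phase. The remaining level has a barrier that comes to 22.8 kcal/mol above the separated molecules, in electronic energy at M06-2X/def2-TZVP//B3LYP-D3(BJ)/def2-SVP in the gas phase.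

And how far apart do the two sides of the step lie at each level? The computed starting point is a -24.8 kcal/mol reaction energy between the separate, relaxed molecules of the two sides, in electronic energy at B3LYP-D3(BJ)/def2-SVP in the gas phase. The change of basis set brings a -24.8 kcal/mol reaction energy between the separate, relaxed molecules of the two sides, in electronic energy at B3LYP-D3(BJ)/6-31G(d)//B3LYP-D3(BJ)/def2-SVP in the gas phase. Then comes a -33.8 kcal/mol reaction energy between the separate, relaxed molecules of the two sides, in electronic energy at PBE0-D3(BJ)/def2-SVP//B3LYP-D3(BJ)/def2-SVP in the gas phase. Next stands a -30.2 kcal/mol reaction energy between the separate, relaxed molecules of the two sides, in electronic energy at ωB97X-D/def2-SVP//B3LYP-D3(BJ)/def2-SVP in the gas phase. The same functional on its other basis set has a -23.5 kcal/mol reaction energy between the separate, relaxed molecules of the two sides, in electronic energy at ωB97X-D/def2-TZVP//B3LYP-D3(BJ)/def2-SVP in the gas phase. The remaining level has a -26.2 kcal/mol reaction energy between the separate, relaxed molecules of the two sides, in electronic energy at M06-2X/def2-TZVP//B3LYP-D3(BJ)/def2-SVP in the gas phase.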